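Student: Which bonds change in `[H]/N=[C:8](\C)[O:3][CH:7](C)[OH:2]>>C[CH:7]=[O:3].[H]/N=[C:8](\C)[OH:2]`, and how high is the barrier of that step?

Tutor: Start with what sits at the reacting atoms as drawn. C8 carries a methyl group and a double bond to a nitrogen that bears one hydrogen; C7 carries a methyl group, a hydrogen and the hydroxyl oxygen O2; O3 links C8 to C7. A carbon-oxygen bond forms, two carbon-oxygen bonds break and a carbon-oxygen single bond becomes a double bond: this pattern the step shares with the other members of its class, steps that start from one molecule, all from two public data sets, all recomputed at one level. The class takes in which changing bonds share an atom and leaves out all else in a structure; in size the members go up to 10 non-hydrogen atoms.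

The reactant is one open-chain molecule with two carbons that each carry oxygen. C7 holds two oxygens, O2 and O3, and C8 holds one oxygen, O3, along with its nitrogen. O3 is the only atom that joins the two parts of the molecule. Four atoms take part: C8, O3, C7 and O2. On one side of the chain, the C7-O2 bond breaks, and O2 takes up a new bond to carbon: C8-O2 forms. On the other side of O3, the C8-O3 bond breaks, and C7-O3 rises to a double bond. At the saddle point these reacting atoms form a ring of four atoms. One molecule has become two. The new carbon-oxygen double bond gives the aldehyde `C[CH:7]=[O:3]`, in which C7 bears O3, a methyl group and a hydrogen, and the new C8-O2 bond gives `[H]/N=[C:8](\C)[OH:2]`, in which C8 bears the hydroxyl oxygen O2 in place of O3.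

In this class one molecule passes through the saddle point; level, geometries and harmonic frequencies: B3LYP-D3(BJ)/def2-SVP; an ideal gas, 298.15 K, 1 atm; barriers count from the minimum at the reactant end of the path. To the electronic barrier are added the changes in zero-point energy and thermal enthalpy and the entropy term, which is minus the temperature times the change in entropy. For this step the calculation gives 69.5 kcal/mol in electronic energy and 66.2 kcal/mol in free energy: its correction is -3.3 kcal/mol. The entropy term alone comes to -0.3 kcal/mol: a single molecule keeps its translation and nearly all its rotation on the way to the saddle point. 110 steps of the class are counted: their median correction is -2.1 kcal/mol, and four of five run from -3.4 kcal/mol to -0.9 kcal/mol; this step's correction lies inside that range. To estimate a further step of this class, take 2.1 kcal/mol off its electronic barrier and expect to be within 1.3 kcal/mol, as for at least four in five counted steps. Applied here the rule yields 67.4 kcal/mol, the calculation 66.2 kcal/mol; that leaves 1.2 kcal/mol, which is inside the margin.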